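`C[C:2]1(C)[NH:7][CH:1](O)[CH2:9]1`

Two ring bonds have to go: C2-C9 breaks and C1-N7 breaks. The reactant `C[C:2]1(C)[NH:7][CH:1](O)[CH2:9]1` is a saturated ring of four atoms, in which C2 carries two methyl groups, C1 carries a hydroxyl group, N7 links C2 to C1, and the methylene carbon C9 links C1 back to C2. The two bonds that are cut lie opposite each other in this ring, so the molecule falls into two fragments. Each fragment keeps one of the remaining ring bonds. C2-N7 rises to a double bond in the imine `C[C:2](C)=[NH:7]`. C1-C9 rises to a double bond in the enol `O[CH:1]=[CH2:9]`. No atom leaves its fragment and no hydrogen moves. At the saddle point the reacting atoms C1, C2, N7 and C9 form a ring of four atoms.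

The structures of the saddle point and of the minima on both sides of it were optimised at one level only, and each further level enters as a single point on those structures. For the energies, the level is B3LYP-D3(BJ)/def2-SVP in the gas phase and the energies are given in electronic energy, unless something else is named; a barrier is counted from the minimum at the reactant end of the path. What is open can be put as questions. How high is the barrier to this cleavage? What does the step to each of the three other levels do to that number? What is the energy of the two fragments relative to the ring?

The shifts come before the barriers, with the level that shares the basis set of the geometry taken at the head of the list. For this level, in electronic energy in the gas phase, the change from B3LYP-D3(BJ)/def2-SVP to B3LYP/def2-SVP//B3LYP-D3(BJ)/def2-SVP moves the barrier, counted from the minimum at the reactant end of the path, by 0.9 kcal/mol, which counts as about the same. Then come the two levels with the other basis set. For one of them, in electronic energy in the gas phase, the change from B3LYP-D3(BJ)/def2-SVP to M06-2X/def2-TZVP//B3LYP-D3(BJ)/def2-SVP raises the barrier, counted from the minimum at the reactant end of the path, by 3.3 kcal/mol. For the other, in electronic energy in the gas phase, the change from B3LYP-D3(BJ)/def2-SVP to ωB97M-V/def2-TZVP//B3LYP-D3(BJ)/def2-SVP raises the barrier, counted from the minimum at the reactant end of the path, by 3.3 kcal/mol.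

The barriers themselves stand in the same order of levels: keeping the structures of the saddle point and of the minima on both sides as B3LYP-D3(BJ)/def2-SVP gave them, the barrier in electronic energy above the minimum at the reactant end of the path in the gas phase is 67.9 kcal/mol at B3LYP-D3(BJ)/def2-SVP, 68.8 kcal/mol at B3LYP/def2-SVP, 71.2 kcal/mol at M06-2X/def2-TZVP and 71.3 kcal/mol at ωB97M-V/def2-TZVP.

The question of the fragments against the ring remains. The geometry's own level yields an 8.0 kcal/mol reaction energy in electronic energy between the minima at the two ends of the path at B3LYP-D3(BJ)/def2-SVP in the gas phase. The single point with the same basis set has a 5.2 kcal/mol reaction energy in electronic energy between the minima at the two ends of the path at B3LYP/def2-SVP//B3LYP-D3(BJ)/def2-SVP in the gas phase. Next in the order of levels stands a 9.1 kcal/mol reaction energy in electronic energy between the minima at the two ends of the path at M06-2X/def2-TZVP//B3LYP-D3(BJ)/def2-SVP in the gas phase. The list closes with a 10.1 kcal/mol reaction energy in electronic energy between the minima at the two ends of the path at ωB97M-V/def2-TZVP//B3LYP-D3(BJ)/def2-SVP in the gas phase.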